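`COC(=O)C[C:8]#[N+:3][S-:2].FC(F)(F)[C:7]#[CH:4]>>COC(=O)C[c:8]1[n:3][s:2][cH:4][c:7]1C(F)(F)F`

`COC(=O)C[C:8]#[N+:3][S-:2].c1coc([C:7]#[CH:4])c1>>COC(=O)C[c:8]1[n:3][s:2][cH:4][c:7]1-c1ccco1`

One class holds both reactions shown: taken from left to right as drawn, either one is a 1,3-dipolar cycloaddition of a nitrile sulfide to an alkyne.

The single change between the two reactions is the group on C7: a trifluoromethyl group in the trifluoromethyl member, a 2-furyl ring in the 2-furyl member. The left-hand side of each reaction has two molecules. The nitrile sulfide is common to both members: a chain of C8, N3 and S2, with a triple bond between C8 and N3, a positive charge on N3 and a negative charge on S2. C8 carries a methylene carbon, and that carbon carries the methyl ester group. The second molecule is a terminal alkyne, with a triple bond between C7 and C4 and a hydrogen on C4. The right-hand side of each reaction has one molecule, with a five-membered ring that holds sulfur and nitrogen side by side. Two new bonds close that ring: C8-C7 and S2-C4. The triple bonds of C8-N3 and C7-C4 are gone, although each pair of atoms stays bonded as part of the ring, and the formal charges on N3 and S2 are gone too. On the left-hand side, the changed group sits directly on C7, at one end of the alkyne. On the right-hand side, it sits on the same atom, which now carries the new bond C8-C7 and stands next to C4, one end of the new bond S2-C4.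

Both reaction energies are defined alike: the difference between the separate, relaxed molecules of the two sides, with the left-hand side subtracted; a difference of 1.0 kcal/mol or less is too close to call; above that, the lower reaction energy is the more negative or less positive one; gas phase and electronic energy are common to the four reaction energies; structures are not part of the comparison: reactants and products are those optimised at B3LYP-D3(BJ)/def2-SVP for both levels.

The reaction energies at M06-2X/def2-TZVP are -89.2 kcal/mol (the trifluoromethyl member) and -84.7 kcal/mol (the 2-furyl member), so that the trifluoromethyl member lies 4.5 kcal/mol lower.

For the reaction energy at ωB97M-V/def2-TZVP the calculation returns -95.4 kcal/mol for the trifluoromethyl member and -91.4 kcal/mol for the 2-furyl member; the trifluoromethyl member's reaction energy is the lower of the two, by 4.0 kcal/mol.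

The difference, the 2-furyl member's reaction energy less the trifluoromethyl member's, is what a formal exchange would cost or give: the 2-furyl member's reaction forwards together with the trifluoromethyl member's backwards.

The shifts from M06-2X/def2-TZVP to ωB97M-V/def2-TZVP are -6.2 kcal/mol (the trifluoromethyl member) and -6.7 kcal/mol (the 2-furyl member); that takes the difference from +4.5 kcal/mol to +4.0 kcal/mol: a change of 0.5 kcal/mol.

Within the class (363 counted pairs from 281 reactions), 0.2 kcal/mol is the median size of a difference's change, 7.0 kcal/mol that of a reaction energy's shift; in eight pairs out of ten the change is 0.6 kcal/mol or less; for the 195 pairs that can be ranked at M06-2X/def2-TZVP, the ranking at ωB97M-V/def2-TZVP is the same in 185, reversed in none and too close to call in 10; this pair was itself counted.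

For a pair of the class that was not counted, the difference at M06-2X/def2-TZVP is kept as the estimate at ωB97M-V/def2-TZVP, with 0.6 kcal/mol either way covering eight cases out of ten; in 185 of the 195 ranked pairs the lower member stays the same; single reaction energies are shifted at least twice as much, 7.0 kcal/mol against 0.2 kcal/mol in the median; the counts compare one setting with the other and give no verdict on either level.

In this pair the difference changes by 0.5 kcal/mol, within the rule's 0.6 kcal/mol; and the trifluoromethyl member keeps the lower reaction energy from M06-2X/def2-TZVP to ωB97M-V/def2-TZVP.

How often such an estimate holds was counted on some computed cases of the class; for further cases it may hold less often.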